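How high is the barrier to turning the phenol ring of this pyrazole past its neighbours? The answer decides how we draw this compound whenever we talk about its shape. Here is the drawing: `COc1cc[c:5](-[c:4]2[c:7](-[c:6]3[cH:9]ccc[c:12]3[OH:10])[c:2]([CH2:11]C)[nH][n:8]2)[cH:1]c1`. Start at the left, where a methoxy group sits on a benzene ring, opposite the carbon C5. That carbon is bonded to C4 of the pyrazole, a five-membered ring with adjacent nitrogens, and the ring nitrogen N8 lies beside C4. The moving part is the bond C7-C6, which joins the central pyrazole carbon to the phenol ring. The step is a turn around the bond between two aromatic rings, through the plane. Next to the axis, C2 bears a methylene carbon, C4 bears an aryl ring, C12 bears a hydroxy group and C9 bears a hydrogen. In the flat form C2 lines up with C9, and C4 with C12. Geometries and energies were taken from OrbMol v2 (a neural network potential).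

Working from the drawing alone, the forecaster took the groups around the axis to hold the two rings well away from flat. The five-membered ring splays its substituents outward, the forecaster reasoned, and this eased the crowding compared with a true biphenyl, leaving the rings short of square to each other. The hydroxyl hydrogen could lean toward the electron-rich face of the methoxyphenyl ring and hold the start a little off square. In the flat form, H9 was pictured pressing against the ethyl methylene, with H11 turning to point past it and the methyl swinging out of plane. The harder contact was judged to be O10 against the methoxyphenyl ring, which could turn to present its face while the hydroxyl hydrogen rotated away, leaving the oxygen to meet only C5 and its neighbours. Bond angles were expected to bend outward, and the C7-C6 bond to stretch with little loss of conjugation. Oxygen was smaller than a methyl group, but the lost contact with the ring added some cost, and the forecaster committed to a moderate barrier.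

Now to what the calculation gave, geometry first. The twist about C7-C6 is about 60° at the outset, 1° at the top and about 60° at the finish. The guess for the twist at the start, 70°, lay about 10° too wide. At the top the torsion angle C2-C7-C6-C12 comes to 179°. The angle C2-C7-C6 is 126° at the outset, 125° at the top and 126° at the finish. Two contacts deserve a look. At the top, where C2 meets C9, H11···H9 is down to 1.86 Å. Where C4 passes C12, C5···O10 closes to 2.62 Å at the top. The group joined through C4-C5 turns as well.

Then the energies. The scale is gas-phase electronic energy, from the starting form, unless noted. The calculation found a saddle point 14.3 kcal/mol above the start in electronic energy. The path began from a single initial conformer. For the barrier in electronic energy the guess was 14.0 kcal/mol, 0.3 kcal/mol too low. The same path gives 15.5 kcal/mol as the free energy of activation at 298 K (Grimme's treatment of low modes). The potential imitates ωB97M-V with def2-TZVPD. The end lies at 0.2 kcal/mol in electronic energy against the start, which counts as level. The free energy of the step at 298 K comes to 0.3 kcal/mol. A second flat form, C2 beside C12, was left out.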